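What is attached to the reacting atoms of this bicyclic adduct, and which bonds change when it loses carbon dioxide?

Start from the drawing, `COC(=O)[C@@]1(SC)C[C@@H:3]2[C:5](=O)[O:8][C@H:6]1[CH:4]=[CH:7]2>>O=[C:5]=[O:8].COC(=O)[C@@]1(SC)C[CH:3]=[CH:7][CH:4]=[CH:6]1`, where a methyl ester group and a methylthio group share one quaternary ring carbon, and that carbon is bonded directly to C6. The step drawn here, read from left to right, is a retro-Diels-Alder loss of carbon dioxide from the bicyclic adduct of a 2-pyrone and an alkene. C6 also bears one hydrogen, the ring oxygen O8 and the alkene carbon C4. At the other bridgehead, C3 bears one hydrogen, the carbonyl carbon C5, the alkene carbon C7 and a ring methylene group, and that methylene group is the neighbour of the quaternary carbon. Three two-atom bridges join C3 and C6: C5 with O8, C7 with C4, and the methylene group with the quaternary carbon. Each pair of bridges makes a six-membered ring.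

Two bonds break, C3-C5 and C6-O8, and the bridge of C5 and O8 leaves as carbon dioxide, in which O8-C5 rises to a double bond. In the six-membered carbon ring that remains, a cyclohexadiene, C3-C7 rises to a double bond, C4-C6 rises to a double bond, and C7-C4 drops to a single bond.

Geometries from B3LYP-D3(BJ)/def2-SVP; on them electronic energies in the gas phase, barriers from the reactant at its lowest located minimum. From B3LYP-D3(BJ)/def2-SVP to B3LYP-D3(BJ)/def2-TZVP this step's barrier goes from 35.4 kcal/mol to 32.8 kcal/mol: by -2.6 kcal/mol. The class's own record, 244 steps computed alike: a median move of -2.4 kcal/mol, eight of ten from -3.0 kcal/mol to -1.9 kcal/mol: this step lies inside that span. A next step of this class computed alike: its barrier at B3LYP-D3(BJ)/def2-SVP plus the class's median, give or take 0.6 kcal/mol, is what to expect at B3LYP-D3(BJ)/def2-TZVP: it held in eight of ten or more of these steps. Taken as it is, this step's barrier at B3LYP-D3(BJ)/def2-SVP misses the one at B3LYP-D3(BJ)/def2-TZVP by 2.6 kcal/mol; the sum with the median, 33.0 kcal/mol, is 0.2 kcal/mol off, within the allowance. This step is itself among the 244 steps counted. This step's barrier is better taken from ωB97M-V/def2-TZVP, which on the same geometries gives 42.6 kcal/mol.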